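The bonds that have to be made and broken are read from the labelled reaction `Fc1cccc([C:7]([CH:1]=[C:10]=[O:9])=[O:3])c1.C1C[C:8](=[O:6])C1>>Fc1cccc([C:7]2=[CH:1][C:10](=[O:9])[O:6][C:8]3(CCC3)[O:3]2)c1`. As drawn, nothing breaks outright: O3-C8 and C10-O6 form. Two molecules stand on the left. One is an aroyl ketene: C7 carries a phenyl ring with fluorine in the meta position, is double-bonded to O3, and is joined by a single bond to C1, which bears one hydrogen; C1 is double-bonded to C10, and C10 is double-bonded to O9. The other is cyclobutanone, in which C8 is the ring carbon double-bonded to O6. Each new bond runs from a carbonyl oxygen of one molecule to a carbon of the other: O3 of the aroyl group reaches C8 of the cyclobutanone, and O6 of the cyclobutanone reaches C10 of the ketene. Counting the bonds at each atom gives the remaining changes. O3 ends with two single bonds, to C7 and C8, so O3-C7 drops to a single bond. C7-C1 rises to a double bond, and C1-C10 drops to a single bond. C8-O6 drops to a single bond as well, which leaves C8 bearing O3, O6 and its two neighbours in the four-membered ring. C10 keeps O9 as drawn and now also bears O6, so C10 is the carbon of an ester group. The product holds a six-membered ring of C7, C1, C10, O6, C8 and O3, and C8 is the spiro centre it shares with the four-membered ring. The fluorophenyl group stays on C7. How high is the saddle point of this step? Energies are electronic, at B3LYP-D3(BJ)/def2-SVP; the barrier is counted from the complex of the two partners; each number in a solvent rests on single points at the gas-phase geometries and is set against the gas phase; 0.5 kcal/mol or less counts as about the same. The calculation finds a barrier of 6.3 kcal/mol in the gas phase for this step. In the conductor-like model acetonitrile raises the barrier by 1.2 kcal/mol and toluene raises it by 0.7 kcal/mol. In SMD acetonitrile raises the barrier by 0.6 kcal/mol and toluene raises it by 0.2 kcal/mol: the second counts as about the same as in the gas phase. The two continuum models part most for acetonitrile: SMD gives a barrier 0.6 kcal/mol lower than the conductor-like model. By charge is meant the IAO charge. The labelled atoms are C7, C1 and C10 of the ketene chain with O3 and O9 on it, and C8 with O6 of the cyclobutanone; at them O3-C8 and C10-O6 form, C7-C1 rises to a double bond, O3-C7, C1-C10 and C8-O6 drop to single bonds, and O9-C10 is drawn double on both sides. Signs aside, the labelled atoms bear about as much charge at the transition state as at the reactant end of the path. Of every 100 steps computed alike whose labelled atoms bear about as much charge, signs aside, at the transition state, acetonitrile in the conductor-like model lowers the barrier in 47, leaves it about the same in 35 and raises it in 18: this step is one of the 18 with the higher barrier; in SMD acetonitrile raises this step's barrier.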